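Groups on the reacting atoms, read off `[CH2:1]=[N+:2]=[N-:9].CC(C)(C)[C:6]1=[CH:3]CCC1>>CC(C)(C)[C@:6]12CCC[C@H:3]1[N:9]=[N:2][CH2:1]2`: C6 carries a tert-butyl group, a ring methylene and C3, while C3 carries one hydrogen and a ring methylene. On the other partner, C1 is the methylene end of the dipole, N2 the middle nitrogen and N9 the terminal nitrogen. As drawn, C1-C6 and N9-C3 form, C6-C3 drops to a single bond and C1-N2 drops to a single bond. The new ring holds C1, N2, N9, C3 and C6, five atoms, fused to the old five-membered ring.

As drawn, from left to right, this step is a 1,3-dipolar cycloaddition of a diazo compound to an alkene.

The forecaster reasoned that the alkyl groups would lift the filled pi orbital of the alkene and help only somewhat. The forecaster judged the electronic match to be mediocre. It expected a clear penalty for bringing the methylene end onto the shielded carbon C6. The forecaster concluded that the barrier should stand above that of a simple unhindered alkene. For the reaction energy, the forecaster reasoned that trading the carbon-carbon pi bond and a pi bond of the dipole for two sigma bonds should be strongly downhill. It expected the fused skeleton and the quaternary carbon by the ring junction to pay back part of that gain.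

What follows is electronic energy at ωB97M-V/def2-TZVP on geometries from B3LYP-D3(BJ)/def2-SVP in the gas phase, with each barrier counted from the separated molecules, wherever nothing else is named.

The climb to the saddle point comes out as a 19.1 kcal/mol barrier at ωB97M-V/def2-TZVP//B3LYP-D3(BJ)/def2-SVP in the gas phase, in electronic energy, above the separated molecules. On the height of that climb, the blind forecast of 27.0 kcal/mol for the barrier in electronic energy above the separated molecules at ωB97M-V/def2-TZVP//B3LYP-D3(BJ)/def2-SVP in the gas phase came out 7.9 kcal/mol too high.

Now the kinds of energy, one at a time. Zero-point energy enters next, with a 20.9 kcal/mol barrier at ωB97M-V/def2-TZVP//B3LYP-D3(BJ)/def2-SVP in the gas phase, in electronic energy with zero-point energy, above the separated molecules. Enthalpy gives a 19.9 kcal/mol barrier at ωB97M-V/def2-TZVP//B3LYP-D3(BJ)/def2-SVP in the gas phase, in enthalpy, above the separated molecules. The harmonic treatment brings in free energy, with a 33.3 kcal/mol barrier at ωB97M-V/def2-TZVP//B3LYP-D3(BJ)/def2-SVP in the gas phase, in free energy (harmonic, 1 atm), above the separated molecules.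

Grimme's treatment of low modes gives each vibration an entropy between that of a harmonic oscillator and that of a free rotor, the softer the vibration the closer to the rotor, while zero-point energy and enthalpy stay harmonic. With that treatment the calculation has a 33.3 kcal/mol barrier at ωB97M-V/def2-TZVP//B3LYP-D3(BJ)/def2-SVP in the gas phase, in free energy (low modes after Grimme, 1 atm), above the separated molecules. Passing to the molar standard state gives a 31.4 kcal/mol barrier at ωB97M-V/def2-TZVP//B3LYP-D3(BJ)/def2-SVP in the gas phase, in free energy (low modes after Grimme, 1 M), above the separated molecules.

From where is the climb counted? So far the zero has been the separated molecules. The complex of the two partners as zero gives a 22.9 kcal/mol barrier at ωB97M-V/def2-TZVP//B3LYP-D3(BJ)/def2-SVP in the gas phase, in electronic energy, above the complex of the two partners. With low modes after Grimme, that zero gives a 26.1 kcal/mol barrier at ωB97M-V/def2-TZVP//B3LYP-D3(BJ)/def2-SVP in the gas phase, in free energy (low modes after Grimme, 1 atm), above the complex of the two partners.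

The step leads to `CC(C)(C)[C@]12CCC[C@H]1N=NC2`. The geometry method gives a reaction energy of -27.2 kcal/mol at B3LYP-D3(BJ)/def2-SVP in the gas phase, in electronic energy, between the minima at the two ends of the path. The path ends with a reaction energy of -34.7 kcal/mol at ωB97M-V/def2-TZVP//B3LYP-D3(BJ)/def2-SVP in the gas phase, in electronic energy, between the minima at the two ends of the path. The separated species give a reaction energy of -38.5 kcal/mol at ωB97M-V/def2-TZVP//B3LYP-D3(BJ)/def2-SVP in the gas phase, in electronic energy, between the separate, relaxed molecules of the two sides. As for where the step lands, the blind forecast of -33.0 kcal/mol for the reaction energy in electronic energy between the separate, relaxed molecules of the two sides at ωB97M-V/def2-TZVP//B3LYP-D3(BJ)/def2-SVP in the gas phase came out 5.5 kcal/mol too high.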